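Let us draw this one out and start with the neighbours of the reacting atoms. In `C[C:1](=[S:2])[O:4][c:8]1ccccc1-c1ccccc1`, C1 carries a methyl group, a double bond to S2 and a single bond to O4. O4 is joined to C8, a carbon of a benzene ring, and the ring carbon next to C8 bears a phenyl group. Now the right-hand side, `C[C:1]([S:2][c:8]1ccccc1-c1ccccc1)=[O:4]`. The methyl group is still on C1, but S2 is the atom on C8, and O4 stands on C1 alone. So C8-S2 forms and C8-O4 breaks. O4-C1 rises to a double bond, and C1-S2 drops to a single bond. The step drawn here, read from left to right, is a 1,3 shift of an aryl group from oxygen to sulfur in O-aryl thiono compounds.

Two things are open on this board. How high is the saddle point between these two structures, and where does the product lie? And how much do those numbers differ when we change the level of theory and leave the structures alone? We optimise the saddle point and the minima on both sides at B3LYP-D3(BJ)/def2-SVP, and each other level we discuss is a single point on those geometries. The setting, unless another is named: electronic energy, B3LYP-D3(BJ)/def2-SVP, the gas phase, with a barrier measured from the reactant at its lowest located minimum. We start from the geometry's own level, where the calculation gives a barrier of 42.2 kcal/mol at B3LYP-D3(BJ)/def2-SVP in the gas phase, in electronic energy, above the reactant at its lowest located minimum. For the step from end to end we write down a -9.8 kcal/mol reaction energy at B3LYP-D3(BJ)/def2-SVP in the gas phase, in electronic energy, between the reactant and the product, each at its lowest located minimum.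

Let us take the basis sets one at a time. What happens with B3LYP-D3(BJ)/6-31G(d) on these structures? This single point yields a barrier of 41.7 kcal/mol at B3LYP-D3(BJ)/6-31G(d)//B3LYP-D3(BJ)/def2-SVP in the gas phase, in electronic energy, above the reactant at its lowest located minimum. The two ends of the step are separated by a -8.8 kcal/mol reaction energy at B3LYP-D3(BJ)/6-31G(d)//B3LYP-D3(BJ)/def2-SVP in the gas phase, in electronic energy, between the reactant and the product, each at its lowest located minimum. Going from B3LYP-D3(BJ)/def2-SVP to B3LYP-D3(BJ)/6-31G(d)//B3LYP-D3(BJ)/def2-SVP, in electronic energy in the gas phase, moves the barrier, counted from the reactant at its lowest located minimum, by 0.5 kcal/mol: the two values count as about the same.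

Next on the board goes B3LYP-D3(BJ)/def2-TZVP, and we ask the same two questions. For the saddle point we now have a barrier of 40.3 kcal/mol at B3LYP-D3(BJ)/def2-TZVP//B3LYP-D3(BJ)/def2-SVP in the gas phase, in electronic energy, above the reactant at its lowest located minimum. The product side comes with a -12.2 kcal/mol reaction energy at B3LYP-D3(BJ)/def2-TZVP//B3LYP-D3(BJ)/def2-SVP in the gas phase, in electronic energy, between the reactant and the product, each at its lowest located minimum. Going from B3LYP-D3(BJ)/def2-SVP to B3LYP-D3(BJ)/def2-TZVP//B3LYP-D3(BJ)/def2-SVP, in electronic energy in the gas phase, lowers the barrier, counted from the reactant at its lowest located minimum, by 1.9 kcal/mol.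

One more name remains on our list, again as a single point on the structures we began with. What does it give for the two numbers? The saddle point stands at a barrier of 44.9 kcal/mol at ωB97X-D/def2-TZVP//B3LYP-D3(BJ)/def2-SVP in the gas phase, in electronic energy, above the reactant at its lowest located minimum. For the ends of the step we note a -11.3 kcal/mol reaction energy at ωB97X-D/def2-TZVP//B3LYP-D3(BJ)/def2-SVP in the gas phase, in electronic energy, between the reactant and the product, each at its lowest located minimum. Going from B3LYP-D3(BJ)/def2-SVP to ωB97X-D/def2-TZVP//B3LYP-D3(BJ)/def2-SVP, in electronic energy in the gas phase, raises the barrier, counted from the reactant at its lowest located minimum, by 2.7 kcal/mol.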